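We begin with what sits on the metal, reading it straight off the step: `[Cu:4]<-1(<-[C:1]2N(C=CN2c2c(cccc2C)C)c2c(cccc2C)C)([B:3]2OCCO2)<-[CH2:5]=[CH:2]1CCCCCCCC#CC#C/C=C\C(=O)C>>[Cu:4]([C@H:2]([CH2:5][B:3]1OCCO1)CCCCCCCC#CC#C/C=C\C(=O)C)<-[C:1]1N(c2c(cccc2C)C)C=CN1c1c(C)cccc1C`. In the starting complex Cu4 carries a dixylyl imidazolylidene carbene and a boryl group. Beside them sits the alkene C2-C5, held side-on, and C2 carries a chain that ends in a diyne and an enone. As drawn, C5-B3 forms, and Cu4-B3 and Cu4-C5 break. The step is an insertion of an alkene into a copper-boron bond that leaves copper on the inner carbon. The direction of addition was set by the drawing and not found by the calculation, and the direction that puts Cu4 on C5 is not covered here. The origin of both geometries and energies is OrbMol v2 (a neural network potential); OrbMol v2 was fitted to ωB97M-V/def2-TZVPD, and a small network taught at this level on similar steps corrected geometries and energies alike. No other reactive group of the molecule was tried. The complex was computed as a singlet throughout.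

The forecaster had the drawing, the kind of step, the method and a note on the starting form, but no number. The forecaster judged the alkene loosely held, with the strong donors carbene and boryl beside it, and it took the start for an early, shallow minimum. It reasoned that the empty boron orbital accepted density from the alkene while the electron-rich copper-boron bond pushed into the alkene antibonding orbital, which sent boron to the unhindered terminal carbon C5 and copper onto C2. It judged the diyne and the enone to be bystanders. It expected a modest barrier, since the glycol-derived boryl group kept its empty orbital accessible, with the alkyl substituent adding a little. It reasoned that a strong carbon-boron bond and a new copper-carbon sigma bond outweighed the lost copper-boron and pi bonds, and it expected a strongly downhill step. It placed the saddle early to middling, with Cu4-B3 stretching only modestly while boron stayed bridged between copper and C5.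

Now we turn to the calculation. Energies are gas-phase electronic energy, measured from the starting form. We find a saddle point 15.0 kcal/mol above the start. A single starting conformer underlies the barrier. The forecast of 11.0 kcal/mol for the barrier ended up 4.0 kcal/mol too low. The step ends 17.2 kcal/mol below its start. We also read off 32.2 kcal/mol for the reverse step. On end minus start the forecaster offered -26.0 kcal/mol, which is 8.8 kcal/mol too low. The electronic energies hold no zero-point energy.

Let us walk the contacts around copper and along the alkene. At the outset Cu4-C5 is 2.03 Å, at the top 2.02 Å, at the finish 2.93 Å. Cu4-C2 is 2.11 Å at the outset, 1.98 Å at the top and 1.94 Å at the finish. At the top C2-C5 reads 1.49 Å; it is 1.38 Å at the outset and 1.54 Å at the finish. At the top Cu4-C1 is 1.89 Å; it is 1.97 Å at the outset and 1.92 Å at the finish. At the finish C5-B3 reads 1.56 Å. No length is given for C5-B3 in the transition structure, where the method is less certain. At the outset Cu4-B3 is 2.04 Å, at the top 2.09 Å. For Cu4-B3 at the transition state the guess was 2.17 Å, 0.08 Å too long.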